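`[CH3:1][n:3]1c(c(c[n:4][c:9]1-[c:2]1[c:5](ccc[cH:7]1)[O:8]CC)C(O)=O)=O`

We start with a benzene ring and a six-membered ring holding two nitrogens, and one single bond, C2-C9, joins them: `[CH3:1][n:3]1c(c(c[n:4][c:9]1-[c:2]1[c:5](ccc[cH:7]1)[O:8]CC)C(O)=O)=O`. No bond forms or breaks: this is the passage of two joined aromatic rings through one plane. On the benzene side the axis leaves from C2, and on the other side it leaves from C9, the carbon held between both ring nitrogens. OrbMol v2 (a neural network potential) yielded geometries and energies. Let us walk around the axis with the marker. The second ring also carries a ring carbonyl beside N3 and a carboxylic acid on the carbon after it, while the ether oxygen O8 continues into an ethyl group. Next to the axis, C7 bears a hydrogen, C5 bears an ether oxygen, N4 is bare and N3 bears a methyl group. The drawing leaves several things open, and we write them on the board. At the summit of the turn, which atom faces which? How far does each ring turn against the other on the way up and down? How tight do the contacts get, and does the axis bond itself stretch? At the top of the barrier C5 faces N4 and C7 faces N3. Only this passage was computed, not the one that brings C5 past N3. We take the angles first. The twist of one ring against the other is about 60° in the starting form, 10° at the top of the barrier and about 60° in the final form. The torsion angle C5-C2-C9-N3 measures 168° at the top of the barrier. Now the contacts go on the board. Where C5 passes N4, O8···N4 closes to 2.50 Å at the top of the barrier. At the top of the barrier, where C7 meets N3, H7···H1 is down to 1.90 Å. Then come the axis and its neighbouring angle. C2-C9 is 1.49 Å in the starting form, 1.50 Å at the top of the barrier and 1.49 Å in the final form. In the starting form the angle C2-C9-N4 is 117°, at the top of the barrier 116°, in the final form 117°. What does the whole passage cost, and do the two ends differ? Values are gas-phase electronic energy, counted from the first minimum, unless noted. We write down a barrier of 19.1 kcal/mol in electronic energy. The path began from a single starting conformer. Adding thermal terms to the same two points gives 20.1 kcal/mol as the free energy of activation at 298 K (low modes after Grimme). Now we compare the two ends. The end lies at 0.0 kcal/mol in electronic energy against the start, which counts as level. In free energy at 298 K, end minus start is 0.0 kcal/mol. Last, we add a note in the corner of the board about these numbers. The potential aims to copy ωB97M-V with def2-TZVPD.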